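Which orientation of the cycloaddition between `C=C/C=[N+](/[CH2-])C` and `C#Cc1ncco1` has the lower barrier, and what do its two transition states look like?

Start with the dipole, labelled `C=C/[CH:9]=[N+:1](\C)[CH2-:3]`. Its carbon C9 carries a vinyl group and a hydrogen and is drawn double-bonded to N1, which has a positive formal charge and a methyl group. Its other end, C3, is a bare methylene with the negative formal charge, joined to N1 by a single bond. The alkyne, labelled `c1coc([C:7]#[CH:5])n1`, has an oxazole ring on C7, attached through the ring carbon between oxygen and nitrogen, and C5 at the other end carries a hydrogen.

Each end of the dipole must bond to one alkyne carbon, and two orientations are possible. The substituted carbon of the dipole is C9, that of the alkyne is C7, and the name of each path says which alkyne carbon meets C9. In the substituted carbon at unsubstituted carbon path, `C=C/[CH:9]=[N+:1](\C)[CH2-:3].c1coc([C:7]#[CH:5])n1>>C=C[C@@H:9]1[N:1](C)[CH2:3][C:7](c2ncco2)=[CH:5]1`, C9-C5 and C3-C7 form, and the product is `C=C[C@H]1C=C(c2ncco2)CN1C`. In the substituted carbon at substituted carbon path, `C=C/[CH:9]=[N+:1](\C)[CH2-:3].c1coc([C:7]#[CH:5])n1>>C=C[C@@H:9]1[N:1](C)[CH2:3][CH:5]=[C:7]1c1ncco1`, C9-C7 and C3-C5 form, and the product is `C=C[C@H:9]1[C:7](c2ncco2)=[CH:5][CH2:3][N:1]1C`. Either way two bonds form and a five-membered ring closes, holding N1, C3, C5, C7 and C9. In both drawn products C9-N1 drops to a single bond and the triple bond C5-C7 drops to a double bond. The vinyl group stays on C9 and the oxazole ring stays on C7. The oxazole-bearing carbon is bonded to C3 in one product and to the vinyl-bearing C9 in the other.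

The forecaster reasoned that the dipole would act as the electron-rich partner and the alkyne as the electron-poor one. It reasoned that the vinyl group should spread orbital density away from C9 and leave the larger coefficient on C3. The forecaster argued that the oxazole ring should make C5 the more electrophilic alkyne carbon. The forecaster reasoned that C3 should pair with C5, and that C9 would then have to meet C7. The forecaster thought that the vinyl group and the oxazole ring would get in each other's way on that pairing, but it judged that the electronic match should outweigh this. The forecaster expected that the substituted carbon at substituted carbon path would have the lower barrier.

What follows is electronic energy at ωB97M-V/def2-TZVP on geometries from B3LYP-D3(BJ)/def2-SVP in the gas phase, with each barrier counted from the separated molecules, wherever nothing else is named. The two barriers: the blind forecast that the substituted carbon at substituted carbon path would have the lower barrier does not hold: the barrier in electronic energy above the separated molecules at ωB97M-V/def2-TZVP//B3LYP-D3(BJ)/def2-SVP in the gas phase on the substituted carbon at substituted carbon path, -3.9 kcal/mol, and that on the substituted carbon at unsubstituted carbon path, -3.7 kcal/mol, are about the same.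

As a gap, the barrier in electronic energy above the separated molecules at ωB97M-V/def2-TZVP//B3LYP-D3(BJ)/def2-SVP in the gas phase of the substituted carbon at unsubstituted carbon path and that of the substituted carbon at substituted carbon path lie 0.2 kcal/mol apart, which counts as about the same. The substituted carbon at substituted carbon path and the substituted carbon at unsubstituted carbon path lie too close to name a winner.

The next question is what the two transition states look like. In each, the reacting atoms form a ring of five atoms. The bond orders are of Wiberg's kind, in the IAO basis, at B3LYP-D3(BJ)/def2-SVP. The transition state is early in both paths.

Taking the substituted carbon at unsubstituted carbon path, the optimised structure shows that C3-C7 at the transition state of the substituted carbon at unsubstituted carbon path, 2.52 Å, is longer than C9-C5, 2.33 Å. In the same structure, C9-C5 has covered 23% of the way to its product bond order at the transition state of the substituted carbon at unsubstituted carbon path, and C3-C7 has covered 17% of the way to its product bond order.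

Turning to the substituted carbon at substituted carbon path, the calculation finds that C9-C7 at the transition state of the substituted carbon at substituted carbon path, 2.75 Å, is longer than C3-C5, 2.39 Å. In that structure, C9-C7 has covered 9% of the way to its product bond order at the transition state of the substituted carbon at substituted carbon path, and C3-C5 has covered 21% of the way to its product bond order.

Beside these stands one further comparison of the two barriers: the barrier in electronic energy above the separated molecules at B3LYP-D3(BJ)/def2-SVP in the gas phase on the substituted carbon at substituted carbon path, -6.7 kcal/mol, is lower than that on the substituted carbon at unsubstituted carbon path, -5.2 kcal/mol.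

For the two ring products, the reaction energy in electronic energy between the separate, relaxed molecules of the two sides at ωB97M-V/def2-TZVP//B3LYP-D3(BJ)/def2-SVP in the gas phase on the substituted carbon at substituted carbon path, -88.3 kcal/mol, is higher than that on the substituted carbon at unsubstituted carbon path, -89.7 kcal/mol.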